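`FC(F)(F)[C:6]1=[CH:7][C@@H:3](F)[O:9]1>>FC(F)(F)[C:6](/[CH:7]=[CH:3]/F)=[O:9]`

`N#C[C@@H:3]1[CH:7]=[C:6](C(F)(F)F)[O:9]1>>N#C/[CH:3]=[CH:7]/[C:6](C(F)(F)F)=[O:9]`

One class holds both reactions shown: taken from left to right as drawn, either one is a four-electron ring opening of a 2H-oxete.

Both reactions start from the same frame: a four-membered ring of C3, C7, C6 and O9, with a trifluoromethyl group on C6 that stays on C6 on the right-hand side. In the ring, O9 joins C3 and C6, and C6 and C7 share the double bond. C3 carries one hydrogen and the group that varies. On the right-hand side the ring is gone, and an open chain stands in its place: a ketone at C6, with the trifluoromethyl group on one side of it and an alkene on the other. O9-C3 breaks. O9-C6 rises to a double bond, the carbonyl of the ketone. C7-C3 rises to a double bond, the new alkene. C6-C7 drops to a single bond. The one change from member to member is the group on C3: the fluoro member has a fluorine there, the cyano member a cyano group, joined through its carbon. On both sides that group sits directly on an atom whose bonds change: in the ring on the carbon that holds O9, in the chain on the alkene carbon bonded to C7.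

Lower means more negative or less positive, and a lower member is named only where the two differ by more than 1.0 kcal/mol; a reaction energy is, for both members, the difference between the reactant and the product, each at its lowest located minimum, left-hand side subtracted from right-hand side; only the level changes; the reaction energies stay electronic and in the gas phase; at neither level is a structure relaxed again: reactants and products stand as optimised at B3LYP-D3(BJ)/def2-SVP.

The fluoro member has a reaction energy of -26.6 kcal/mol at B3LYP/def2-SVP, the cyano member one of -32.7 kcal/mol; the two differ by 6.1 kcal/mol, with the cyano member the lower.

At B3LYP-D3(BJ)/def2-SVP the reaction energy of the fluoro member is -27.3 kcal/mol and that of the cyano member -33.2 kcal/mol; the difference comes to 5.9 kcal/mol, and the lower value belongs to the cyano member.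

Run the cyano member's reaction forwards and the fluoro member's backwards, on paper: the energy of that exchange is the cyano member's reaction energy less the fluoro member's.

Between B3LYP/def2-SVP and B3LYP-D3(BJ)/def2-SVP the shifts in reaction energy are -0.7 kcal/mol for the fluoro member, -0.5 kcal/mol for the cyano member: the difference goes from -6.1 kcal/mol to -5.9 kcal/mol, a change of 0.2 kcal/mol.

In this class, where 368 pairs of 264 reactions are counted, the median shift of a reaction energy is 0.6 kcal/mol in size, the median change of a difference 0.3 kcal/mol; eight in ten differences change by 0.6 kcal/mol or less; ranking is possible at B3LYP/def2-SVP for 310 pairs: at B3LYP-D3(BJ)/def2-SVP the ranking comes out the same in 297, opposite in none, too close to call in 13; that count includes this pair.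

If the pair is a new one of this class, the difference at B3LYP/def2-SVP serves as the estimate at B3LYP-D3(BJ)/def2-SVP, to within 0.6 kcal/mol eight times out of ten; the lower member stays the lower in 297 of 310 pairs that can be ranked; single reaction energies are shifted at least twice as much, 0.6 kcal/mol against 0.3 kcal/mol in the median; whether either level is right in itself, these counts do not say.

This pair's own difference changes by 0.2 kcal/mol between the two settings, within the rule's 0.6 kcal/mol; at B3LYP/def2-SVP as at B3LYP-D3(BJ)/def2-SVP, the lower reaction energy belongs to the cyano member.

How often such an estimate holds was counted on some computed cases of the class; for further cases it may hold less often.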